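The ring of atoms in which the bonds change is drawn in this reaction: `CC(=O)O[C:9]([CH:7]=[CH2:3])=[CH2:6].O=C[C:2](Cl)=[CH2:1]>>CC(=O)O[C:9]1=[CH:7][CH2:3][C@@:2](Cl)(C=O)[CH2:1][CH2:6]1`. It has six members, taken in turn C3, C7, C9, C6, C1 and C2. Four of these carbons belong to the diene, in which C3 and C6 are the methylene ends, C7 carries one hydrogen, and C9 carries the acetoxy group through its ester oxygen. The other two belong to the alkene, whose C1 is a methylene end and whose C2 carries a chlorine atom and a formyl group. The path treated here is the endo one, with the formyl group as the reference, and it is s-cis at the carbonyl group on C2. Two bonds form and none breaks: C3-C2 forms between one diene end and the substituted alkene carbon, and C6-C1 forms between the other diene end and the methylene end of the alkene. C3-C7, C9-C6 and C2-C1 each drop to a single bond, and C7-C9 rises to a double bond. The product holds a new six-membered carbon ring, in which C2 now has four single bonds and C1, C3 and C6 are methylene groups. A card (the numbers of one class's reactions, counted together) of this reaction's class rests on 42 reactions that we have computed ourselves; each is, as drawn, a Diels-Alder reaction; these reactions all pair a 2-substituted open-chain diene with a 1,1-disubstituted alkene; the card takes, of each reaction, the path that puts the dienophile's carbonyl, cyano or nitro group endo (under the diene, towards its two inner carbons) and places the carbon that bears it 1,4 to the diene's substituted carbon on the new ring. At ωB97M-V/def2-TZVP//B3LYP-D3(BJ)/def2-SVP in the gas phase, all energies are electronic; a barrier counts from the separated molecules. With 16.1 kcal/mol as their median, eight of ten of the card's barriers fall between 12.9 kcal/mol and 18.7 kcal/mol. For a member left out, the estimate by the others' median lies 1.8 kcal/mol from its calculated barrier on the mean; it comes within two kcal/mol for 60% of the members. Made without this reaction, the estimate is 16.2 kcal/mol. Computed for this reaction itself, the barrier is 13.8 kcal/mol. Among the card's barriers this one lies inside the span that holds eight of ten. The estimate stands 2.4 kcal/mol too high, which is larger than the 1.8 kcal/mol that the card errs by on the mean. At the saddle point, C3-C2: between 2.52 Å and 2.87 Å in eight of ten of the card's reactions, 2.69 Å by the card's estimate, 2.94 Å in the calculation; C6-C1: between 1.97 Å and 2.08 Å in eight of ten of the card's reactions, 2.02 Å by the card's estimate, 1.97 Å in the calculation. Which of the two forming bonds is the longer, the estimate has right: C3-C2.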